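Which bonds change in the step `CC(=O)N(C)[C:2]1=[CH:6][CH2:4][C:1](=[O:3])[CH2:8]1>>CC(=O)N(C)[C:2]([CH:6]=[CH2:4])=[CH2:8].[C-:1]#[O+:3]`, and how high is its barrier? As drawn, from left to right, this step is a cheletropic loss of carbon monoxide from a cyclic ketone to a diene.

Two bonds have to be broken, C4-C1 and C8-C1, and each of them ends at the carbonyl carbon C1. No bond has to be made between atoms that are unbonded in the reactant; the other four changes are changes of order between atoms already joined. The reactant is a five-membered carbon ring, running C1, C4, C6, C2, C8 and back to C1. C1 is the ketone carbon and carries O3. On either side of it stand the two methylene carbons, C4 and C8. C6 and C2 are joined by the ring's double bond: C6 bears one hydrogen, and C2 bears the ring's one substituent, an amide nitrogen that also carries a methyl group and an acetyl group.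

With C4-C1 and C8-C1 broken, C1 and O3 leave as carbon monoxide. C1-O3 rises to a triple bond, drawn with a formal negative charge on C1 and a formal positive charge on O3. What remains is an open chain of four carbons, C4, C6, C2, C8, in which C4-C6 rises to a double bond, C2-C8 rises to a double bond, and C6-C2 drops to a single bond. C4 and C8 are now terminal methylene carbons, C6 keeps its one hydrogen, and C2 keeps the amide nitrogen.

Gas phase, electronic energies, barriers from the reactant at its lowest located minimum; the geometries come from B3LYP-D3(BJ)/def2-SVP. This step's barrier is 53.2 kcal/mol at B3LYP-D3(BJ)/def2-SVP and 55.4 kcal/mol at ωB97M-V/def2-TZVP: it moves by +2.2 kcal/mol. The 378 steps of its class computed alike show +2.5 kcal/mol in the median for that change, eight of ten between +1.2 kcal/mol and +3.4 kcal/mol: this step lies inside that span. The barrier at B3LYP-D3(BJ)/def2-SVP with the class's median added came within 1.3 kcal/mol of the barrier at ωB97M-V/def2-TZVP in eight of ten or more of these steps: allow for as much on a next step of the class. For this step too the sum came within the allowance: 55.7 kcal/mol, 0.3 kcal/mol from its barrier at ωB97M-V/def2-TZVP.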